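In `C1C[N+:5]([O-:2])=[CH:8]C1`, N5 and C8 are neighbours in a five-membered ring of four carbons and one nitrogen. N5 carries a formal positive charge, is double-bonded to C8 and bears O2, which carries a formal negative charge. C8 holds one hydrogen and a ring methylene group. The partner `C[C:3]#[C:4]c1cccnc1` is an alkyne with two different ends: C3 bears a methyl group and C4 bears a pyridine ring, joined through a ring carbon. Neither alkyne carbon holds a hydrogen. C8 and O2 are the two atoms that must bond to the alkyne, and C3 and C4 are the two carbons that can receive them, which allows two pairings.

The reaction drawn as `C1C[N+:5]([O-:2])=[CH:8]C1.C[C:3]#[C:4]c1cccnc1>>C[C:3]1=[C:4](c2cccnc2)[C@H:8]2CCC[N:5]2[O:2]1` is path 2: C8-C4 forms and O2-C3 forms. C8 is then bonded to the carbon bearing the pyridine ring, and O2 to the carbon bearing the methyl group. The reaction drawn as `C1C[N+:5]([O-:2])=[CH:8]C1.C[C:3]#[C:4]c1cccnc1>>C[C:3]1=[C:4](c2cccnc2)[O:2][N:5]2CCC[C@@H:8]21` is path 1: C8-C3 forms and O2-C4 forms. Here O2 is bonded to the carbon bearing the pyridine ring, and C8 to the carbon bearing the methyl group. Each product holds a new five-membered ring of O2, N5, C8, C3 and C4, fused to the old ring. In both products C8-N5 drops to a single bond and C3-C4 is drawn as a double bond.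

How long are the forming bonds at each transition state? How high does each barrier stand? Which atoms differ in charge between the two paths?

Each transition state holds the reacting atoms in a ring of five atoms. For the pairing of C8 with C4 and O2 with C3, the optimised structure has 2.27 Å for C8-C4 and 1.97 Å for O2-C3 at the transition state of path 2. The crossed pairing comes with 2.19 Å for C8-C3 and 2.13 Å for O2-C4 at the transition state of path 1.

Both paths leave from the same two molecules, and the next question is the height of their barriers. Unless the sentence names something else, read every energy as electronic energy at ωB97M-V/def2-TZVP on geometries from B3LYP-D3(BJ)/def2-SVP in the gas phase and every barrier as measured from the separated molecules. From path 2 to path 1 the barrier in electronic energy above the separated molecules at ωB97M-V/def2-TZVP//B3LYP-D3(BJ)/def2-SVP in the gas phase goes up by 2.7 kcal/mol, from 11.0 kcal/mol to 13.7 kcal/mol. Path 2 is favoured over path 1, of the paths computed.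

Where do the two transition states differ? For progress and charges, bond orders are Wiberg bond orders in the IAO basis and charges are IAO charges, at B3LYP-D3(BJ)/def2-SVP. On the position along the path, the transition state is early in both paths. For the two atoms that the five-membered ring brings to the new bonds, the two paths are about the same in the charge on C8 and the charge on O2, all at the transition state. Attention turns to the two alkyne carbons, the atoms that change partner from one path to the other. In the calculation, the pairing that bonds C8 to the pyridine-bearing carbon has C4 with a charge of -0.15 e at the transition state of path 2 and C3 with a charge of 0.06 e. The crossed pairing has C4 with a charge of -0.01 e at the transition state of path 1 and C3 with a charge of -0.10 e.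

How do the two fused products compare in energy? The reaction energy in electronic energy between the separate, relaxed molecules of the two sides at ωB97M-V/def2-TZVP//B3LYP-D3(BJ)/def2-SVP in the gas phase on path 1, -47.6 kcal/mol, is higher than that on path 2, -50.4 kcal/mol.

How do the barriers stand at the level used for the geometries? The barrier in electronic energy above the separated molecules at B3LYP-D3(BJ)/def2-SVP in the gas phase on path 1, 9.0 kcal/mol, is higher than that on path 2, 6.8 kcal/mol.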